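`n1[c:5]([O-:9])c(C(=O)CC)c2CC[C@H](c3ccncc3)Cc2c1C.C[CH2:4][Br:3]`

Read as drawn, the substrate carries O9 as an anionic oxygen on C5, a ring carbon flanked by the ring nitrogen and by the ring carbon that bears the propanoyl group. The bromoethane has Br3 and a methyl group on its methylene carbon C4. The step as drawn is `n1[c:5]([O-:9])c(C(=O)CC)c2CC[C@H](c3ccncc3)Cc2c1C.C[CH2:4][Br:3]>>[C@@H]1(c2ccncc2)Cc2c(CC1)c(C(=O)CC)[c:5]([O:9][CH2:4]C)nc2C.[Br-:3]`. The change drawn is a substitution of halide by an aryloxide. O9-C4 forms and C4-Br3 breaks.

The forecaster reasoned that the charge on O9 would spread onto the ring nitrogen and into the propanoyl carbonyl. It reasoned that this stabilisation would make O9 a weaker nucleophile. The forecaster thought that much of this delocalisation would be lost as the ether formed. The forecaster judged that the methyl group on C4 would hinder the backside approach. The forecaster reasoned that both effects should raise the barrier beyond that of a phenoxide-like anion attacking a primary bromide, but was mistaken to count the methyl group, since bromoethane is itself a primary bromide. The forecaster reasoned that a weak nucleophile should leave the carbon-bromine bond well stretched at the saddle point. The forming carbon-oxygen bond was expected to be long beside a finished ether bond but substantially engaged.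

How far have the bonds changed at the saddle point? The calculation shows a C4-Br3 separation of 1.98 Å at the reactant end of the path and O9-C4 measuring 1.46 Å at the product end of the path. The optimised structure between these has 2.06 Å for O9-C4 and 2.46 Å for C4-Br3 at the transition state. For the forming bond, the guess of 2.02 Å for O9-C4 was 0.04 Å too short. The forecast of 2.40 Å for C4-Br3 ended up 0.06 Å too short.

GFN2-xTB gave charges and Wiberg bond orders. The saddle point carries an O9-C4 bond order of 0.31 at the saddle point and a C4-Br3 bond order of 0.52. The same structure shows a C5-O9 bond order of 1.40.

Which partner gives up electrons? The substrate has given up charge at the saddle point, and the bromoethane has taken up charge at the transition state.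

How high is the climb? The source of the energies and geometries is OrbMol v2, a neural network potential. The scale is gas-phase electronic energy, from the complex of the two partners, except where stated. The step has a barrier of 15.4 kcal/mol. The blind guess of 18.0 kcal/mol for the barrier lay 2.6 kcal/mol too high. The path began from one initial conformer. The potential aims to copy ωB97M-V with def2-TZVPD.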